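`[H]/N=[CH:1]/[O:2][N:5]=[C:7]=N`

A: Begin with the ring in which the bonds change. At the saddle point the reacting atoms C1, O2 and N5 form a ring of three atoms.

B: Show me the reactant, so that I can see where those atoms sit.

A: It is `[H]/N=[CH:1]/[O:2][N:5]=[C:7]=N`. C1 is the carbon that carries one hydrogen and is doubly bonded to an imine nitrogen. It is singly bonded to O2, and O2 is bonded to N5. N5 in turn is bonded to C7, which carries the terminal nitrogen.

B: And the product?

A: `[H]/N=[CH:1]/[N:5]([C:7]#[NH+])[O-:2]`. The C1-O2 bond breaks and the C1-N5 bond forms. O2 stays on N5 and is drawn with a negative formal charge, while the terminal nitrogen beyond C7 is drawn with a positive one.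

B: So the imine carbon moves from the oxygen to the neighbouring nitrogen, and a neutral drawing turns into one with separated formal charges. Which geometries stand under the energies?

A: The saddle point and the minima on both sides were optimised at B3LYP-D3(BJ)/def2-SVP. The other levels are single points on those geometries.

B: Give me the convention, then.

A: Here energies are given in electronic energy at B3LYP-D3(BJ)/def2-SVP in the gas phase, unless something else is named, and a barrier is counted from the minimum at the reactant end of the path.

B: How high is the climb at the level of the geometries?

A: The calculation gives a barrier of 58.5 kcal/mol in electronic energy above the minimum at the reactant end of the path at B3LYP-D3(BJ)/def2-SVP in the gas phase.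

B: And how does the product end lie against the reactant end?

A: For that the calculation gives a reaction energy of 27.8 kcal/mol in electronic energy between the minima at the two ends of the path at B3LYP-D3(BJ)/def2-SVP in the gas phase.

B: Now keep the functional and the basis set and take away the dispersion term. What does the barrier do?

A: The calculation gives a barrier of 58.8 kcal/mol in electronic energy above the minimum at the reactant end of the path at B3LYP/def2-SVP//B3LYP-D3(BJ)/def2-SVP in the gas phase. As for the shift, going from B3LYP-D3(BJ)/def2-SVP to B3LYP/def2-SVP//B3LYP-D3(BJ)/def2-SVP, in electronic energy in the gas phase, moves the barrier, counted from the minimum at the reactant end of the path, by 0.3 kcal/mol, which counts as about the same.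

B: The reaction energy there?

A: The calculation gives a reaction energy of 28.7 kcal/mol in electronic energy between the minima at the two ends of the path at B3LYP/def2-SVP//B3LYP-D3(BJ)/def2-SVP in the gas phase.

B: Then the other functional with its other basis set. What comes out for the barrier?

A: The calculation gives a barrier of 59.2 kcal/mol in electronic energy above the minimum at the reactant end of the path at M06-2X/def2-TZVP//B3LYP-D3(BJ)/def2-SVP in the gas phase, and with it a reaction energy of 30.3 kcal/mol in electronic energy between the minima at the two ends of the path at M06-2X/def2-TZVP//B3LYP-D3(BJ)/def2-SVP in the gas phase.

B: How does that barrier stand against the level of the geometries?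

A: In the calculation, going from B3LYP-D3(BJ)/def2-SVP to M06-2X/def2-TZVP//B3LYP-D3(BJ)/def2-SVP, in electronic energy in the gas phase, moves the barrier, counted from the minimum at the reactant end of the path, by 0.7 kcal/mol, which counts as about the same.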